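Both reactants are five-membered rings. In `CCO[C:3]1=[C:7](C)[N:2](c2ccccc2)[C:5](=[O:8])[C:4]1=[O:9]`, N2 carries a phenyl group, C7 a methyl group and C3 an ethoxy group, while C4 and C5 each bear a carbonyl oxygen, O9 and O8. The partner `COC(=O)[C:3]1=[C:7](C)[N:2](c2ccccc2)[C:5](=[O:8])[C:4]1=[O:9]` carries the methoxycarbonyl group on C3 in place of ethoxy, and nothing else differs.

What happens to these rings? The step as drawn for the ethoxy member is `CCO[C:3]1=[C:7](C)[N:2](c2ccccc2)[C:5](=[O:8])[C:4]1=[O:9]>>CCO[C:3](/[C:7](C)=[N:2]/c1ccccc1)=[C:4]=[O:9].[C-:5]#[O+:8]`. N2-C5 breaks and C5-C4 breaks, and C5 leaves with O8 as carbon monoxide. The ring opens to `CCO[C:3](=[C:4]=[O:9])/[C:7](C)=[N:2]/c1ccccc1`. N2-C7 rises to a double bond, C4-C3 rises to a double bond, C5-O8 rises to a triple bond, and C3-C7 drops to a single bond. The varied group stands on C3, which keeps both its ring neighbours and lies next to C4, an end of the breaking bond C5-C4.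

What should the swap do to the barrier? From the structures, the forecaster mistakenly expected the ethoxy group to feed electron density through the ring double bond into the C4 carbonyl and so to settle the starting dione; a donor on C3 in fact feeds C7, not that carbonyl. The forecaster reasoned that a settled reactant would leave a taller climb to the transition state. It expected the ester group to make the ring poorer in electrons and the reactant less comfortable. The forecaster argued that the ester group should also spread the negative character building as C5-C4 stretches, while the ethoxy group would push against it. It concluded that the methoxycarbonyl member should have the lower barrier, and it guessed a size for the gap. The level is ωB97M-V/def2-TZVP//B3LYP-D3(BJ)/def2-SVP in the gas phase and the energies are given in electronic energy, unless something else is named; a barrier is counted from the minimum at the reactant end of the path. On the direction, the blind forecast that the methoxycarbonyl member would have the lower barrier holds: the barrier in electronic energy above the minimum at the reactant end of the path at ωB97M-V/def2-TZVP//B3LYP-D3(BJ)/def2-SVP in the gas phase for the methoxycarbonyl member, 41.0 kcal/mol, is lower than that for the ethoxy member, 45.0 kcal/mol. The blind forecast of 3.0 kcal/mol for the gap by which the methoxycarbonyl member would lie below the other, both barriers taken in electronic energy above the minimum at the reactant end of the path at ωB97M-V/def2-TZVP//B3LYP-D3(BJ)/def2-SVP in the gas phase, came out 1.0 kcal/mol too small, which counts as a hit.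

How do the two barriers stand side by side? In the calculation, the barrier in electronic energy above the minimum at the reactant end of the path at ωB97M-V/def2-TZVP//B3LYP-D3(BJ)/def2-SVP in the gas phase of the ethoxy member lies 4.0 kcal/mol above that of the methoxycarbonyl member.

How do the two members look with the energies taken from the geometry optimisation itself? The ethoxy member has a barrier for the ethoxy member of 48.1 kcal/mol in electronic energy above the minimum at the reactant end of the path at B3LYP-D3(BJ)/def2-SVP in the gas phase. The methoxycarbonyl member has a barrier for the methoxycarbonyl member of 43.1 kcal/mol in electronic energy above the minimum at the reactant end of the path at B3LYP-D3(BJ)/def2-SVP in the gas phase.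

Now the transition states. Charges are IAO charges and bond orders are Wiberg bond orders in the IAO basis, at B3LYP-D3(BJ)/def2-SVP. The transition state is late in both members.

How far has each breaking bond come? Start at the bond that ends on C4, beside the varied group. C5-C4 has covered 79% of the way to its product bond order at the transition state of the ethoxy member, and C5-C4 has covered 74% of the way to its product bond order at the transition state of the methoxycarbonyl member. The other breaking bond comes next: the share of its change in bond order that N2-C5 has made at the transition state of the ethoxy member, 82%, is larger than that at the transition state of the methoxycarbonyl member, 75%.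

What charges sit on the two ends of the bonds to the departing carbon? The charge on N2 at the transition state of the ethoxy member, -0.26 e, is more negative than that at the transition state of the methoxycarbonyl member, -0.23 e. The charge on C5 at the transition state of the methoxycarbonyl member, 0.18 e, and that at the transition state of the ethoxy member, 0.17 e, are about the same.

Where do the two paths end? The reaction energy in electronic energy between the minima at the two ends of the path at ωB97M-V/def2-TZVP//B3LYP-D3(BJ)/def2-SVP in the gas phase for the ethoxy member, 32.4 kcal/mol, is higher than that for the methoxycarbonyl member, 23.4 kcal/mol.

What remains is the atom beside the varied group. The charge on C4 at the transition state of the ethoxy member, 0.41 e, is more negative than that at the transition state of the methoxycarbonyl member, 0.47 e. Does the charge on C4 go along with the barrier in this pair?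

In this pair the lower barrier in electronic energy above the minimum at the reactant end of the path at ωB97M-V/def2-TZVP//B3LYP-D3(BJ)/def2-SVP in the gas phase goes with the more positive charge on C4 at the transition state.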